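Start with the groups, which you can read straight off the reaction as drawn: `[CH3:9][CH3:4].C/[CH:8]=[C:1](/C)N>>[CH2:9]=[CH2:4].C[CH2:8][CH:1](C)N`. What sits on the reacting atoms? In `C/[CH:8]=[C:1](/C)N`, C1 carries a methyl group and an amino group, and a double bond joins it to C8, which carries a methyl group and one hydrogen. You are looking at an alkene with an amino group on one of its two alkene carbons. Its partner, `[CH3:9][CH3:4]`, is ethane: C4 and C9 are joined by a single bond, and each carries three hydrogens, with H4 on C4 and H9 on C9. No group other than hydrogen stands on either of these two carbons. This is a single step between these two molecules. Its class: steps of two public data sets, computed anew, in which bonds between the same elements form, break and change their order in the same pattern.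

So what changes? Ethane hands two hydrogens to the alkene. Which hydrogen goes to which carbon? H4 passes from C4 to C1, and H9 passes from C9 to C8. C4-H4 breaks and C9-H9 breaks. At the saddle point the reacting atoms form a ring of six atoms, running C9, H9, C8, C1, H4, C4 and back to C9. The amino group stays on C1 and takes part in none of the bond changes.

What comes out? One product is ethene, `[CH2:9]=[CH2:4]`: C4-C9 rises to a double bond. The other is a saturated amine, `C[CH2:8][CH:1](C)N`: C1-C8 drops to a single bond, C1-H4 forms and C8-H9 forms. C1 now bears its methyl group, the amino group and the former H4, and C8 bears its methyl group and two hydrogens, one of them the former H9.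

Both barriers are electronic energies in the gas phase, counted from the separated molecules, on geometries from B3LYP-D3(BJ)/def2-SVP. This step's barrier reads 59.4 kcal/mol at M06-2X/def2-TZVP and 59.7 kcal/mol at ωB97M-V/def2-TZVP, a move by +0.3 kcal/mol. Of its class 71 steps are computed alike: for them that move has a median of +0.4 kcal/mol, and eight of ten lie between -0.2 kcal/mol and +1.1 kcal/mol: this step lies inside that span. A small median move, +0.4 kcal/mol: what counts on a next step of this class computed alike is the allowance, 0.7 kcal/mol around the barrier at M06-2X/def2-TZVP with the median added: it held in eight of ten or more of these steps. This step's own sum, 59.8 kcal/mol, misses its barrier at ωB97M-V/def2-TZVP by 0.1 kcal/mol: within the allowance; taken as it is, the barrier at M06-2X/def2-TZVP misses that at ωB97M-V/def2-TZVP by 0.3 kcal/mol; this step is one of the 71 steps counted.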